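Exam question: in the step `C[C:8](C)=[O+:3][O-:6].N#CCC(CC#N)[SH:7]>>C[C:8](C)([O:3][OH:6])[S:7]C(CC#N)CC#N`, how far has each bond come at the transition state, and how high is the barrier?

As drawn, from left to right, this step is an addition of the S-H bond of a single thiol molecule across a carbonyl oxide, computed in the gas phase.

Partner A is `C[C:8](C)=[O+:3][O-:6]`, which bears O3, O6 and C8, and partner B is `N#CCC([SH:7])CC#N`, which bears S7 and H7.

Start with the drawn structures. C8 carries two methyl groups and is doubly bonded to O3. O3 bears the positive formal charge and is joined to O6, which bears the negative one. S7 carries H7 and stands on a carbon with two cyanomethyl groups. Two bonds form, C8-S7 and O6-H7, and one breaks, S7-H7. C8-O3 drops to a single bond. In the product, C8 is bonded to both S7 and O3, and O6 carries the former H7.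

Two questions are open. Does the new carbon-sulfur bond keep pace with the transfer of hydrogen from sulfur to oxygen? And which partner gives electrons as the two approach?

Begin with the geometry. The optimised saddle point has C8-S7 at 2.92 Å and O6-H7 at 1.24 Å and S7-H7 at 1.65 Å at the transition state. The path ends with a C8-S7 distance of 1.88 Å at the product end of the path and an O6-H7 distance of 0.97 Å.

The bond orders are of Wiberg's kind, in the IAO basis and the charges are IAO charges, at B3LYP-D3(BJ)/def2-SVP. The saddle point carries C8-S7 with a bond order of 0.16 at the transition state, O6-H7 with a bond order of 0.42 and S7-H7 with a bond order of 0.52. Measured as progress, C8-S7 has made 17% of its change in bond order, while O6-H7 has made 45% of its change in bond order. S7-H7 has made 42% of its change in bond order. Along the path C8-S7 lags behind O6-H7, and along the path O6-H7 and S7-H7 change together. Along the path the bonds change in one stage. The three forming and breaking bonds have made 35% of their change in bond order on average at the transition state, and this is an early transition state.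

Now the electrons. In the calculation, partner A has given up 0.20 e of charge at the transition state and partner B has taken up 0.20 e of charge at the transition state. On the atoms of the hydrogen transfer, S7 has -0.11 e on S7 at the reactant end of the path and -0.31 e on S7 at the transition state. The frontier orbitals of the separate partners give a second view: the gap from the HOMO of partner B to the LUMO of partner A at B3LYP-D3(BJ)/def2-SVP, 5.8 eV, is larger than the gap from the HOMO of partner A to the LUMO of partner B at B3LYP-D3(BJ)/def2-SVP, 5.4 eV.

The energies come next. What follows is electronic energy at ωB97M-V/def2-TZVP on geometries from B3LYP-D3(BJ)/def2-SVP in the gas phase, with each barrier counted from the complex of the two partners, wherever nothing else is named. What does bending each partner into shape cost? The electronic distortion energy of partner B at B3LYP-D3(BJ)/def2-SVP in the gas phase, 18.7 kcal/mol, is larger than that of partner A, 8.4 kcal/mol. Once distorted, the partners meet with an electronic interaction energy of -34.6 kcal/mol between the two distorted partners at the transition state at B3LYP-D3(BJ)/def2-SVP in the gas phase.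

How high is the climb? The calculation gives a barrier of 10.2 kcal/mol above the complex of the two partners, in electronic energy at ωB97M-V/def2-TZVP//B3LYP-D3(BJ)/def2-SVP in the gas phase.

Where does the step end? It closes with a -22.2 kcal/mol reaction energy between the minima at the two ends of the path, in electronic energy at ωB97M-V/def2-TZVP//B3LYP-D3(BJ)/def2-SVP in the gas phase.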